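I begin with the ring of five atoms in which the bonds change at the saddle point of `C[N-:4][N+:1]#[C:9]C(F)(F)F.C1COC([C:5]#[CH:6])O1>>C[n:4]1[n:1][c:9](C(F)(F)F)[cH:6][c:5]1C1OCCO1`. That ring runs through N4, N1, C9, C6 and C5.

As drawn, from left to right, this step is a 1,3-dipolar cycloaddition of a nitrile imine to an alkyne.

I read the left side now. N4 carries the methyl group and the negative charge. N1 carries the positive charge and a triple bond to C9. C9 holds the trifluoromethyl group. In the other partner, C5 and C6 share a triple bond. C6 bears a hydrogen. C5 bears a five-membered ring with two oxygens. Two bonds must form: C9-C6 and N4-C5. I commit to that reading. The product ring then holds N4 with its methyl group, N1, C9 with the trifluoromethyl group, C6 with its hydrogen, and C5 with the oxygen ring.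

The saddle point and the minima on both sides were optimised at B3LYP-D3(BJ)/def2-SVP. Every other level is a single point on those geometries. How high is the barrier at the geometry's own level? What does each other level give for this saddle point? How far does each stand from the geometry's own level?

Unless something else is named, barriers are counted from the complex of the two partners and given in electronic energy, in the gas phase, at B3LYP-D3(BJ)/def2-SVP. The step has a barrier that comes to 6.9 kcal/mol above the complex of the two partners, in electronic energy at B3LYP-D3(BJ)/def2-SVP in the gas phase.

I take the other levels one at a time. With the dispersion term removed, I write down a barrier that comes to 8.8 kcal/mol above the complex of the two partners, in electronic energy at B3LYP/def2-SVP//B3LYP-D3(BJ)/def2-SVP in the gas phase. A change of basis set gives a barrier that comes to 8.7 kcal/mol above the complex of the two partners, in electronic energy at B3LYP-D3(BJ)/def2-TZVP//B3LYP-D3(BJ)/def2-SVP in the gas phase. Another functional, with another basis set, gives a barrier that comes to 10.5 kcal/mol above the complex of the two partners, in electronic energy at M06-2X/6-311+G(d,p)//B3LYP-D3(BJ)/def2-SVP in the gas phase. The final level gives a barrier that comes to 11.2 kcal/mol above the complex of the two partners, in electronic energy at ωB97X-D/def2-TZVP//B3LYP-D3(BJ)/def2-SVP in the gas phase.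

What about the far end of the path, the product? I start with a -113.6 kcal/mol reaction energy between the minima at the two ends of the path, in electronic energy at B3LYP-D3(BJ)/def2-SVP in the gas phase. With the dispersion term removed, I note a -110.8 kcal/mol reaction energy between the minima at the two ends of the path, in electronic energy at B3LYP/def2-SVP//B3LYP-D3(BJ)/def2-SVP in the gas phase. The change of basis set brings a -105.7 kcal/mol reaction energy between the minima at the two ends of the path, in electronic energy at B3LYP-D3(BJ)/def2-TZVP//B3LYP-D3(BJ)/def2-SVP in the gas phase. The next level has a -114.9 kcal/mol reaction energy between the minima at the two ends of the path, in electronic energy at M06-2X/6-311+G(d,p)//B3LYP-D3(BJ)/def2-SVP in the gas phase, and the final one has a -115.6 kcal/mol reaction energy between the minima at the two ends of the path, in electronic energy at ωB97X-D/def2-TZVP//B3LYP-D3(BJ)/def2-SVP in the gas phase.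

Now I return to the barrier, level by level, in the same order. What does the dispersion term do? At B3LYP-D3(BJ)/def2-SVP, in electronic energy, the D3(BJ) dispersion term lowers the barrier, counted from the complex of the two partners, by 1.9 kcal/mol. I move on to the basis set. With B3LYP-D3(BJ)/def2-SVP as the reference, B3LYP-D3(BJ)/def2-TZVP//B3LYP-D3(BJ)/def2-SVP gives a barrier, counted from the complex of the two partners, that is 1.8 kcal/mol higher, in electronic energy in the gas phase. Then the third level. With B3LYP-D3(BJ)/def2-SVP as the reference, M06-2X/6-311+G(d,p)//B3LYP-D3(BJ)/def2-SVP gives a barrier, counted from the complex of the two partners, that is 3.6 kcal/mol higher, in electronic energy in the gas phase. One level remains. With B3LYP-D3(BJ)/def2-SVP as the reference, ωB97X-D/def2-TZVP//B3LYP-D3(BJ)/def2-SVP gives a barrier, counted from the complex of the two partners, that is 4.3 kcal/mol higher, in electronic energy in the gas phase.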